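What does exchanging the acetoxymethyl group of the alkyne partner for a fluoro group do to the barrier and the transition state of this azide cycloaddition?

Both reactions start from the same azide, `C=CN=[N+]=[N-]`, and both end in a five-membered triazole ring that carries the vinyl group on a ring nitrogen. The fluoro member is drawn as `C=C[N:1]=[N+:4]=[N-:6].FC[C:8]#[CH:5]>>C=C[n:1]1[n:4][n:6][c:8](CF)[cH:5]1`, and the acetoxymethyl member as `C=C[N:1]=[N+:4]=[N-:6].CC(=O)OCC[C:8]#[CH:5]>>C=C[n:1]1[n:4][n:6][c:8](CCOC(C)=O)[cH:5]1`. In each reaction two bonds form, N1-C5 and N6-C8. C5 is the terminal alkyne carbon and C8 the internal one.

The alkyne `[CH:5]#[C:8]CF` has fluorine on the methylene carbon joined to C8, and the alkyne `[CH:5]#[C:8]CCOC(C)=O` has an acetoxymethyl group on that same methylene carbon. The varied group thus stands on the atom next to C8, and neither C5 nor C8 bears it directly. The methylene carbon itself gains no new bond. Does a change at this distance reach the barrier at all? Does it reach the bond at C8 differently from the bond at C5? Does it alter the charges on the alkyne carbons, or the energy of the step as a whole?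

The barrier comes at the start of the answer. Energies are given in electronic energy at ωB97M-V/def2-TZVP//B3LYP-D3(BJ)/def2-SVP in the gas phase and a barrier is counted from the separated molecules, unless something else is named. Passing between the two reactions, from the acetoxymethyl member to the fluoro member the barrier in electronic energy above the separated molecules at ωB97M-V/def2-TZVP//B3LYP-D3(BJ)/def2-SVP in the gas phase goes down by 2.2 kcal/mol, from 20.6 kcal/mol to 18.4 kcal/mol.

Now each transition state. Bond orders are Wiberg bond orders in the IAO basis and charges are IAO charges, at B3LYP-D3(BJ)/def2-SVP. The inspection begins with N6-C8, the bond at the carbon beside the changed site, and then turns to N1-C5. Here N6-C8 and N1-C5 are about equally far along at the transition state of the acetoxymethyl member, and N1-C5 and N6-C8 are about equally far along at the transition state of the fluoro member. As for the position on the path, the transition state is early in both members. Across the pair, the two members are about the same in the share of its change in bond order that N1-C5 has made, the share of its change in bond order that N6-C8 has made, the charge on N1 and the charge on N6, all at the transition state.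

What remains are the alkyne carbons. The calculation places a charge of -0.19 e on C5 at the transition state of the acetoxymethyl member and a charge of -0.04 e on C8. For the other alkyne, the optimised structure has a charge of -0.17 e on C5 at the transition state of the fluoro member and a charge of -0.06 e on C8.

The step ends in the triazole, and the reaction energy in electronic energy between the separate, relaxed molecules of the two sides at ωB97M-V/def2-TZVP//B3LYP-D3(BJ)/def2-SVP in the gas phase for the acetoxymethyl member, -72.9 kcal/mol, is higher than that for the fluoro member, -74.4 kcal/mol.

Finally, the barrier in electronic energy above the separated molecules at B3LYP-D3(BJ)/def2-SVP in the gas phase for the acetoxymethyl member, 14.2 kcal/mol, is higher than that for the fluoro member, 12.2 kcal/mol.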